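What does the step `C=[C:8]1O[CH:2]=[CH:5][NH:6]1>>[H]/[N:6]=[CH:5]/[C@H:2]1O[C:8]1=C` do to its bonds, how far is its barrier corrected between two kinds of energy, and what margin belongs on a further step of its class? Sorted by what happens to the bonds, this step stands with steps that start from one molecule, from two public data sets, recomputed at one level, in which likewise a carbon-carbon bond forms, a carbon-nitrogen bond breaks, a carbon-nitrogen single bond becomes a double bond and a carbon-carbon double bond becomes a single bond. The sorting looks at the changing bonds and at which of them share an atom, at nothing beyond in the molecule; the members hold up to 10 non-hydrogen atoms.

The reactant is a neutral five-membered ring in which C8 carries an exocyclic methylene group and stands bonded to both heteroatoms of the ring. The ring oxygen links C8 to C2, and N6, which bears one hydrogen, links C8 to C5. C2 and C5 each bear one hydrogen and share the one double bond of the ring, so each end of that double bond has a heteroatom beside it. The two carbons that become bonded, C8 and C2, are both attached to the ring oxygen. C8-C2 forms, and N6-C8 breaks, which opens the five-membered ring at the nitrogen. N6-C5 rises to a double bond, and C2-C5 drops to a single bond. At the saddle point the reacting atoms C8, C2, C5 and N6 form a ring of four atoms. The product is an isomer of the reactant, also neutral, and what is new in it is a three-membered ring of C2, C8 and the oxygen. C8 now bears no nitrogen, and C2, now a stereocentre, bears an imine side chain that ends in N6.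

In this class one molecule passes through the saddle point; level, geometries and harmonic frequencies: B3LYP-D3(BJ)/def2-SVP; an ideal gas, 298.15 K, 1 atm; barriers count from the minimum at the reactant end of the path. Three terms lead from the electronic barrier to the free energy of activation: zero-point energy, thermal enthalpy, and minus the temperature times the entropy, each as a change. This step's barrier is 84.6 kcal/mol in electronic energy and 82.5 kcal/mol in free energy: a correction of -2.1 kcal/mol. In the 194 steps counted for this class the median correction is -1.7 kcal/mol, four in five from -3.4 kcal/mol to -0.6 kcal/mol; this step's correction lies inside that range. The rule to carry over: electronic barrier less 1.7 kcal/mol gives the barrier in free energy, within 1.7 kcal/mol for at least four in five counted steps. The rule's answer for this step is 82.9 kcal/mol, the calculated barrier 82.5 kcal/mol; they part by 0.4 kcal/mol: inside the margin.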